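`C[Si](C)(C)[CH:8]=[N+:6]=[N-:4].FC(F)[C:5]#[CH:9]`

The trimethylsilyl group sits directly on C8 of the diazo compound and the difluoromethyl group directly on C5 of the alkyne, while C9 bears a hydrogen: `C[Si](C)(C)[CH:8]=[N+:6]=[N-:4].FC(F)[C:5]#[CH:9]>>C[Si](C)(C)[C@@H:8]1[N:6]=[N:4][CH:9]=[C:5]1C(F)F`. C8 is bonded to N6, and N6 to the terminal N4. The drawing joins C8 to C5 and N4 to C9, so the two substituted carbons become neighbours. Two bonds form, C8-C5 and N4-C9, while C8-N6 drops to a single bond and C5-C9 to a double bond. The product is a ring of five atoms, with C8 as its one saturated carbon.

As drawn, from left to right, this step is a 1,3-dipolar cycloaddition of a diazo compound to an alkyne.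

The forecaster reasoned that the difluoromethyl group withdrew electrons inductively from the alkyne. It reasoned that the trimethylsilyl group made the diazo carbon more nucleophilic. From these effects one would expect a barrier somewhat below that of an unactivated alkyne. The forecaster expected a strongly exothermic step, since a triple bond and the diazo pi system would give way to two new sigma bonds. It thought that the saturated ring carbon would keep the gain smaller than in a ring without such a carbon.

How high is the climb, then? Unless something else is named, barriers are counted from the separated molecules and given in electronic energy, in the gas phase, at ωB97M-V/def2-TZVP//B3LYP-D3(BJ)/def2-SVP. The calculation gives a barrier that comes to 11.8 kcal/mol above the separated molecules, in electronic energy at ωB97M-V/def2-TZVP//B3LYP-D3(BJ)/def2-SVP in the gas phase. The blind forecast of 15.0 kcal/mol for the barrier in electronic energy above the separated molecules at ωB97M-V/def2-TZVP//B3LYP-D3(BJ)/def2-SVP in the gas phase lies 3.2 kcal/mol over the calculated value.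

The reactant end of the path is a minimum of its own, the complex of the two partners. That start yields a barrier that comes to 16.3 kcal/mol above the complex of the two partners, in electronic energy at ωB97M-V/def2-TZVP//B3LYP-D3(BJ)/def2-SVP in the gas phase. How far apart do the two zeros lie? Counted from the complex of the two partners the barrier in electronic energy at B3LYP-D3(BJ)/def2-SVP in the gas phase is 8.7 kcal/mol higher than counted from the separated molecules. One caution: in a basis of this size each partner borrows the other's basis functions once the two are close, which lowers the complex and the transition state by a few kcal/mol against the separated molecules (basis-set superposition).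

The next question concerns the method applied to one fixed set of structures. Which height does each method return? Keeping the structures of the saddle point and of the minima on both sides as B3LYP-D3(BJ)/def2-SVP gave them, the barrier in electronic energy above the separated molecules in the gas phase is 5.3 kcal/mol at B3LYP-D3(BJ)/def2-SVP, 3.8 kcal/mol at B3LYP-D3(BJ)/6-31G(d), 10.2 kcal/mol at M06-2X/6-311+G(d,p) and 11.8 kcal/mol at ωB97M-V/def2-TZVP. Two of these entries can be set directly against the method that supplied the geometries. Set against B3LYP-D3(BJ)/def2-SVP, B3LYP-D3(BJ)/6-31G(d)//B3LYP-D3(BJ)/def2-SVP lowers the barrier, counted from the separated molecules, by 1.5 kcal/mol; both barriers are in electronic energy in the gas phase. Set against B3LYP-D3(BJ)/def2-SVP, M06-2X/6-311+G(d,p)//B3LYP-D3(BJ)/def2-SVP raises the barrier, counted from the separated molecules, by 4.9 kcal/mol; both barriers are in electronic energy in the gas phase.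

The step leads to the ring. The geometry method reports a -54.1 kcal/mol reaction energy between the minima at the two ends of the path, in electronic energy at B3LYP-D3(BJ)/def2-SVP in the gas phase. The path itself ends with a -57.2 kcal/mol reaction energy between the minima at the two ends of the path, in electronic energy at ωB97M-V/def2-TZVP//B3LYP-D3(BJ)/def2-SVP in the gas phase. The separated species show a -61.7 kcal/mol reaction energy between the separate, relaxed molecules of the two sides, in electronic energy at ωB97M-V/def2-TZVP//B3LYP-D3(BJ)/def2-SVP in the gas phase. For the energy of the whole step, the blind forecast of -42.0 kcal/mol for the reaction energy in electronic energy between the separate, relaxed molecules of the two sides at ωB97M-V/def2-TZVP//B3LYP-D3(BJ)/def2-SVP in the gas phase lies 19.7 kcal/mol over the calculated value.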